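How high is the barrier for this step? Here is the drawing, worth reading slowly: `[Ru:5]<-1(=[CH:4]c2ccc(cc2)F)(<-[CH2:6]=[CH:2]1CN(c1ccncc1)n1cccc1)(<-[P](C1CCCCC1)(C1CCCCC1)C1CCCCC1)([Cl:3])[Cl:1]>>[Ru:5]1(<-[P](C2CCCCC2)(C2CCCCC2)C2CCCCC2)([Cl:1])([C@@H:2]([CH2:6][C@H:4]1c1ccc(cc1)F)CN(c1ccncc1)n1cccc1)[Cl:3]`. The step is the closure of a four-membered ring from a ruthenium carbene and a bound alkene. In the starting complex Ru5 carries tricyclohexylphosphine and two chloride ligands. C4 carries a para-fluorophenyl group, and C2 carries an aminomethyl arm ending in pyridyl and pyrrolyl groups. As drawn, C4-C6 forms; the side-on hold of the alkene gives way to a bond from C2 to Ru5. The drawing omits it, but at the end C6 is in contact with Ru5. The source of both energies and geometries is OrbMol v2, which is a neural network potential; OrbMol v2 imitates ωB97M-V/def2-TZVPD, and a small network taught at that level on like steps corrected geometries and energies alike. The complex was treated as a singlet throughout.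

The forecaster had the drawing, the kind of step, the method and a note on the starting form, but no number. The forecaster paired C4 with C6, reasoning that the unhindered terminal carbon was the natural partner while the substituted C2 stayed on the metal. It judged that tricyclohexylphosphine, though a strong donor, gave the electron-hungry metallacycle weaker support than a carbene-type donor would, and it expected closure to be mildly uphill. It also counted the lost conjugation between the para-fluorophenyl group and the carbene, and reasoned that the arm on C2 added some strain as it folded toward the phosphine and chlorides while the ring puckered. It gave the nitrogen donors of that arm little credit, as none was drawn as bound. It set against these costs the new carbon-carbon sigma bond and the chlorides settling into a nearly linear arrangement. It reasoned that the saddle came late on an uphill step, yet it judged the barrier modest, the motion being a smooth, orbital-allowed rotation of the alkene into the carbene, with the forming bond well short of a loose contact.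

Now for what came out. The zero is the first minimum, with gas-phase electronic energy. The computation returns a climb of 1.5 kcal/mol to the saddle point. The barrier is that of one initial conformer. The guess for the barrier, 10.5 kcal/mol, came out 9.0 kcal/mol too high. The second minimum sits 3.4 kcal/mol below the first. For end minus start the guess stood at 5.0 kcal/mol, 8.4 kcal/mol too high. The electronic energies hold no zero-point energy.

On to the geometry. C4-C6 goes from 2.08 Å at the saddle to 1.56 Å in the product form. The guess for C4-C6 at the saddle point, 2.10 Å, ended up 0.02 Å too long. In the reactant form C2-C6 is 1.36 Å, at the saddle point 1.42 Å, in the product form 1.61 Å. In the reactant form Ru5-C4 is 1.84 Å, at the transition state 1.86 Å, in the product form 1.99 Å. At the saddle point Ru5-C2 is 2.10 Å, in the product form 1.93 Å. At the transition state Ru5-C6 is 2.26 Å, in the product form 2.20 Å. In the reactant form the angle Cl1-Ru5-Cl3 is 170°, at the saddle point 171°, in the product form 179°.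

Worth keeping in mind for the energies: in one direction, forward or back, the barrier is near the error of the method. Just this one step of the cycle was calculated.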